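`N#CC[N:8]=[N+:7]=[N-:4].CC(C)O[CH:2]=[CH2:3]`

Student: If a paper quotes one barrier for this cycloaddition, how far does that number depend on the level named beside it?

Tutor: Start with the ring in which the bonds change. At the saddle point the reacting atoms N8, N7, N4, C2 and C3 form a ring of five atoms. Three of them come from the azide `N#CC[N:8]=[N+:7]=[N-:4]`, where N8 carries the cyanomethyl group and N4 is the free end of the chain. The other two come from the vinyl ether `CC(C)O[CH:2]=[CH2:3]`, where C2 bears the isopropoxy group and C3 is the methylene end. In the product `CC(C)O[C@@H:2]1[N:4]=[N:7][N:8](CC#N)[CH2:3]1` the bond N8-C3 forms and the bond N4-C2 forms, while C3-C2 and N8-N7 each drop to a single bond. That much can be read from the drawings.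

The geometries of the saddle point and of the minima on both sides were optimised at B3LYP-D3(BJ)/def2-SVP, and every other level named below is a single point on those geometries. A convention is needed here: unless something else is named, an energy here is an electronic energy at B3LYP-D3(BJ)/def2-SVP in the gas phase, and a barrier is counted from the separated molecules.

How high is the saddle point, then, at the geometry's own level? The calculation gives a barrier in electronic energy above the separated molecules at B3LYP-D3(BJ)/def2-SVP in the gas phase that comes to 14.9 kcal/mol. And where does the product lie? The same level yields a reaction energy in electronic energy between the separate, relaxed molecules of the two sides at B3LYP-D3(BJ)/def2-SVP in the gas phase that comes to -29.4 kcal/mol.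

Now take the other levels one by one, beginning with the relative by name. What does it give for the climb? The answer is a barrier in electronic energy above the separated molecules at B3LYP/6-31G(d)//B3LYP-D3(BJ)/def2-SVP in the gas phase that comes to 18.8 kcal/mol. Against the home value, in electronic energy in the gas phase, the change from B3LYP-D3(BJ)/def2-SVP to B3LYP/6-31G(d)//B3LYP-D3(BJ)/def2-SVP raises the barrier, counted from the separated molecules, by 3.9 kcal/mol.

Which level stands next in line? On the same geometries, it brings a barrier in electronic energy above the separated molecules at PBE0-D3(BJ)/def2-TZVP//B3LYP-D3(BJ)/def2-SVP in the gas phase that comes to 17.9 kcal/mol. Here in electronic energy in the gas phase, the change from B3LYP-D3(BJ)/def2-SVP to PBE0-D3(BJ)/def2-TZVP//B3LYP-D3(BJ)/def2-SVP raises the barrier, counted from the separated molecules, by 2.9 kcal/mol.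

Two levels remain, and they share a basis set. For one of them the computed value is a barrier in electronic energy above the separated molecules at M06-2X/6-311+G(d,p)//B3LYP-D3(BJ)/def2-SVP in the gas phase that comes to 20.7 kcal/mol. Set beside the geometry's own level, in electronic energy in the gas phase, the change from B3LYP-D3(BJ)/def2-SVP to M06-2X/6-311+G(d,p)//B3LYP-D3(BJ)/def2-SVP raises the barrier, counted from the separated molecules, by 5.8 kcal/mol.

What of the other? It comes out with a barrier in electronic energy above the separated molecules at ωB97X-D/6-311+G(d,p)//B3LYP-D3(BJ)/def2-SVP in the gas phase that comes to 20.4 kcal/mol. As for its shift, in electronic energy in the gas phase, the change from B3LYP-D3(BJ)/def2-SVP to ωB97X-D/6-311+G(d,p)//B3LYP-D3(BJ)/def2-SVP raises the barrier, counted from the separated molecules, by 5.5 kcal/mol.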